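`CO[c:8]1[cH:6][cH:9]o[cH:3]1.FC(F)[CH:5]=[O:2]>>CO[C:8]1=[CH:6][C@@H:9]2O[C@H:3]1[O:2][C@H:5]2C(F)F`

`CO[c:8]1[cH:6][cH:9]o[cH:3]1.CC(=O)OC[CH:5]=[O:2]>>CO[C:8]1=[CH:6][C@H:9]2O[C@@H:3]1[O:2][C@@H:5]2COC(C)=O`

Taken from left to right as drawn, each of the two reactions is a hetero-Diels-Alder reaction of a diene with a heterodienophile.

Same in both: the diene, `CO[c:8]1[cH:6][cH:9]o[cH:3]1`, a furan with a methoxy group on C8, and C3 and C9 are the ring carbons bonded to the ring oxygen. One set of labels covers both reactions. On the left-hand side of the difluoromethyl member the diene stands beside `[O:2]=[CH:5]C(F)F`, and on that of the acetoxymethyl member beside `CC(=O)OC[CH:5]=[O:2]`: two aldehydes, each with C5 as the carbonyl carbon and O2 as its oxygen. The right-hand side holds one bicyclic molecule per member, `CO[C:8]1=[CH:6][C@@H:9]2O[C@H:3]1[O:2][C@H:5]2C(F)F` and `CO[C:8]1=[CH:6][C@H:9]2O[C@@H:3]1[O:2][C@@H:5]2COC(C)=O`. New on the right: C9-C5 and C3-O2, so two bonds form, and a six-membered ring runs through C3, C8, C6, C9, C5 and O2, with the furan oxygen bridging C3 and C9. No bond is cut outright; double-bond character is what goes. C5-O2 drops to a single bond, as do C9-C6 and C8-C3, and C6-C8 rises to a double bond. The one changed group is the one on C5, an atom whose bonds change, and it sits there on both sides, attached through its own carbon. That carbon bears two fluorines in the difluoromethyl member; in the acetoxymethyl member it bears the acetoxy oxygen, with the acetyl part further off.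

Neither the kind of energy nor the medium changes: each number is an electronic reaction energy in the gas phase; one definition serves both members: right-hand side less left-hand side, taken between the separate, relaxed molecules of the two sides; two reaction energies within 1.0 kcal/mol of each other are too close to call; otherwise the more negative one is named as the lower; reactants and products keep the structures optimised at B3LYP-D3(BJ)/def2-SVP, at whichever level their energy is computed.

At B3LYP-D3(BJ)/def2-SVP the difluoromethyl member shows a reaction energy of -7.3 kcal/mol, the acetoxymethyl member one of -1.3 kcal/mol; the two differ by 6.0 kcal/mol, with the difluoromethyl member the lower.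

The reaction energies at B3LYP-D3(BJ)/def2-TZVP are -2.5 kcal/mol (the difluoromethyl member) and 2.5 kcal/mol (the acetoxymethyl member): a difference of 5.0 kcal/mol, and the difluoromethyl member lies lower.

Run the acetoxymethyl member's reaction forwards and the difluoromethyl member's backwards, on paper: the energy of that exchange is the acetoxymethyl member's reaction energy less the difluoromethyl member's.

The step from B3LYP-D3(BJ)/def2-SVP to B3LYP-D3(BJ)/def2-TZVP changes the reaction energy of the difluoromethyl member by +4.8 kcal/mol and that of the acetoxymethyl member by +3.8 kcal/mol; the difference between the two changes by 1.0 kcal/mol, from +6.0 kcal/mol to +5.0 kcal/mol.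

For this class the count runs over 1,499 pairs, which draw on 1,358 reactions: this change of level shifts a reaction energy by 7.2 kcal/mol and the difference within a pair by 0.5 kcal/mol, median sizes; in eight pairs out of ten the difference changes by at most 1.1 kcal/mol; of 1,075 pairs with a lower member at B3LYP-D3(BJ)/def2-SVP, that member is still the lower at B3LYP-D3(BJ)/def2-TZVP in 990, the other one in 3, and the call is too close in 82; this pair is one of the pairs counted for the class.

On a further pair from this class, no correction is applied: the difference at B3LYP-D3(BJ)/def2-SVP is taken over at B3LYP-D3(BJ)/def2-TZVP, and eight times out of ten that misses by 1.1 kcal/mol or less; the lower member stays the lower in 990 of 1,075 pairs that can be ranked; single reaction energies are shifted at least twice as much, 7.2 kcal/mol against 0.5 kcal/mol in the median; agreement between the two settings is counted; the accuracy of either level is a separate matter.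

Held against that rule, this pair's difference changes by 1.0 kcal/mol, within the rule's 1.1 kcal/mol; the difluoromethyl member stays the lower member, at B3LYP-D3(BJ)/def2-SVP and at B3LYP-D3(BJ)/def2-TZVP.

How often such an estimate holds was counted on some computed cases of the class; for further cases it may hold less often.

With the geometries unchanged, a better level, ωB97M-V/def2-TZVP, gives reaction energies of -11.2 kcal/mol for the difluoromethyl member and -5.8 kcal/mol for the acetoxymethyl member. In electronic energy the step for the acetoxymethyl member is therefore downhill, not uphill.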